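Look at the two molecules on the board: which one gives up charge to the other as they join, and what does the joining cost? Here is the step, with every reacting atom labelled: `[CH2:4]=[N+:9]=[N-:2].CC(C)N(C)[C:3]#[N:1]>>CC(C)N(C)[C:3]1=[N:1][N:2]=[N:9][CH2:4]1`. The step drawn here, read from left to right, is a 1,3-dipolar cycloaddition of a diazo compound to a nitrile. Partner A is `[CH2:4]=[N+:9]=[N-:2]`, which bears N2, C4 and N9, and partner B is `CC(C)N(C)[C:3]#[N:1]`, which bears N1 and C3.

Start with what you can read off the drawing. Two bonds form, C4-C3 and N2-N1. Follow the labels and you find C3, N1, N2, N9 and C4 joined in a ring of five atoms. In the same drawing, C4-N9 drops to a single bond, and C3-N1 goes from triple to double. What sits on the reacting atoms? C4 is a plain methylene end, while C3 carries a nitrogen bearing a methyl and an isopropyl group.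

Now go to the saddle point. How long are the two new bonds there? The optimised structure has 2.08 Å for C4-C3 and 2.30 Å for N2-N1 at the transition state. For the next questions you need a convention: bond orders are Wiberg bond orders in the IAO basis and charges are IAO charges, at B3LYP-D3(BJ)/def2-SVP. How far has each new bond come? C4-C3 stands at 40% of its change in bond order at the transition state, and N2-N1 stands at 23% of its change in bond order. And the bonds already in place? They show a bond order of 1.22 for C4-N9, a bond order of 2.36 for C3-N1 and a bond order of 2.38 for N9-N2. Where between reactant and product does all this put you? The two forming bonds have made 31% of their change in bond order on average, and the saddle point is early. How many stages does the path take? In the calculation, along the path the bonds change in one stage.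

Back to our opening question: who gives? Partner A has given up 0.18 e of charge at the transition state, and partner B has taken up 0.18 e of charge at the transition state. At N2, the atom that meets N1, you can set -0.18 e on N2 at the reactant end of the path beside 0.01 e on N2 at the transition state.

That leaves the cost, and here you need energies: energies are given in free energy (harmonic, 1 M) at ωB97M-V/def2-TZVP//B3LYP-D3(BJ)/def2-SVP in the gas phase, unless something else is named, and a barrier is counted from the complex of the two partners. What does it take to bend each partner into shape, and what comes back once they interact? The 19.5 kcal/mol of electronic energy to distort partner A, the 14.8 kcal/mol of electronic energy to distort partner B and the electronic interaction energy of -15.6 kcal/mol between them add up to the barrier of 18.7 kcal/mol in electronic energy above the separated molecules at B3LYP-D3(BJ)/def2-SVP in the gas phase. How high is the barrier from the complex? The calculation gives a 30.7 kcal/mol barrier in free energy (harmonic, 1 M) above the complex of the two partners at ωB97M-V/def2-TZVP//B3LYP-D3(BJ)/def2-SVP in the gas phase. And where does the step end? It ends with a reaction energy of -11.9 kcal/mol in free energy (harmonic, 1 M) between the minima at the two ends of the path at ωB97M-V/def2-TZVP//B3LYP-D3(BJ)/def2-SVP in the gas phase.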